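`O=c1o[c:3](C(F)(F)F)[cH:5][cH:2][cH:8]1.CO[C:4]#[C:6]C>>CO[C:4]1=[C:6](C)[C@:3]2(C(F)(F)F)OC(=O)[C@H:8]1[CH:2]=[CH:5]2`

`CO[c:3]1[cH:5][cH:2][cH:8]c(=O)[o:10]1.CO[C:4]#[C:6]C>>CO[C@@:3]12[CH:5]=[CH:2][C@@H:8](C(=O)[O:10]1)[C:4](OC)=[C:6]2C`

The two reactions shown share their class: either one, taken from left to right as drawn, is a Diels-Alder reaction of a 2-pyrone with an alkyne.

Both the trifluoromethyl member and the methoxy member have the same alkyne on the left-hand side, with a methoxy group on C4 and a methyl group on C6. Beside it stands a pyrone ring in which C3, C5, C2 and C8 form a chain of four carbons, closed by the carbonyl carbon and the ring oxygen. The right-hand side of each reaction is one bicyclic lactone: a six-membered carbon ring spanned by the ring oxygen and the carbonyl carbon of the former pyrone. Two bonds are new in both members, C8-C4 and C3-C6, and no bond between two atoms is gone. C4-C6, a triple bond on the left-hand side, is a double bond on the right-hand side. Within the former pyrone ring, C8-C2 and C5-C3 drop to single bonds and C2-C5 rises to a double bond. The one group that is changed stands on C3: a trifluoromethyl group in the trifluoromethyl member, and in the methoxy member a methoxy group bonded through its oxygen. C3 is itself an atom whose bonds change, one end of the new bond C3-C6. On the left-hand side it is a ring carbon next to the ring oxygen; on the right-hand side it is a bridgehead, bonded to C5, C6, the ring oxygen and the group.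

One definition serves both members: right-hand side less left-hand side, taken between the separate, relaxed molecules of the two sides; structures are not part of the comparison: reactants and products are the gas-phase ones in both media; what is compared throughout is the electronic reaction energy at B3LYP-D3(BJ)/def2-SVP; lower means more negative or less positive, and a lower member is named only where the two differ by more than 1.0 kcal/mol.

The trifluoromethyl member's reaction energy in the gas phase amounts to -44.3 kcal/mol, the methoxy member's to -36.8 kcal/mol, so that the trifluoromethyl member lies 7.5 kcal/mol lower.

In a conductor-like polarizable continuum model of toluene, -43.2 kcal/mol is computed as the reaction energy of the trifluoromethyl member, -36.2 kcal/mol as that of the methoxy member; the difference comes to 7.0 kcal/mol, and the lower value belongs to the trifluoromethyl member.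

The difference, the methoxy member's reaction energy less the trifluoromethyl member's, is itself a reaction energy: that of a formal exchange, the methoxy member's reaction run forwards and the trifluoromethyl member's run backwards.

As the medium changes, the trifluoromethyl member's reaction energy shifts by +1.1 kcal/mol, the methoxy member's by +0.6 kcal/mol; that takes the difference from +7.5 kcal/mol to +7.0 kcal/mol: a change of 0.5 kcal/mol.

In this class, where 533 pairs of 315 reactions are counted, one reaction energy shifts by 1.1 kcal/mol and a pair's difference by 0.3 kcal/mol (median sizes); in eight pairs out of ten the difference changes by 0.5 kcal/mol at most; of 414 pairs with a lower member in the gas phase, that member is still the lower in the conductor-like model of toluene in 395, the other one in none, and the call is too close in 19; this pair was itself counted.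

If the pair is a new one of this class, the difference in the conductor-like model of toluene can be put equal to the one in the gas phase, a rule that is off by 0.5 kcal/mol or less eight times out of ten; the ranking is kept in 395 of 414 ranked pairs; for a single reaction energy the median shift is 1.1 kcal/mol, two times the difference's 0.3 kcal/mol or more; the accuracy of the continuum model is not what these counts test.

In this pair the difference changes by 0.5 kcal/mol, within the rule's 0.5 kcal/mol; the trifluoromethyl member stays the lower member, in the gas phase and in the conductor-like model of toluene.

How often such an estimate holds was counted on some computed cases of the class; for further cases it may hold less often.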